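Two bonds have to be made in `O=[C:2]=[CH:9]Br.COC(=O)[CH:1]=[O:6]>>COC(=O)[C@@H:1]1[C@@H:9](Br)[C:2](=O)[O:6]1`: C9-C1 and C2-O6. Nothing has to be broken outright: C9-C2 drops to a single bond, and C1-O6 drops to a single bond. Every atom of both partners stays in the product, and no fragment leaves.

Bromoketene, `O=[C:2]=[CH:9]Br`, is a cumulated system. Its central carbon C2 holds double bonds to two neighbours, its own terminal oxygen and C9, and C9 bears the bromine and one hydrogen. Methyl glyoxylate, `COC(=O)[CH:1]=[O:6]`, carries an aldehyde group, with C1 double-bonded to O6 and holding one hydrogen, and C1 is attached directly to the carbonyl carbon of the methyl ester group.

The product `COC(=O)[C@H:1]1[O:6][C:2](=O)[C@@H:9]1Br` holds a four-membered ring with one oxygen in it, a beta-lactone. Going round that ring, O6 is joined to C2, C2 to C9, C9 to C1, and C1 back to O6. Each partner thus supplies two adjacent ring atoms: C2 and C9 come from the ketene, C1 and O6 from the aldehyde.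

The substituents stay where they were. C2 keeps its terminal oxygen, now the lactone carbonyl, C9 keeps the bromine and its hydrogen, and C1 keeps the ester group and its hydrogen. O6 starts with one double bond to C1 and ends with two single bonds, one to C1 and one to C2. As drawn, C1 and C9 each end up with four different groups, and the product is written with a defined configuration at both centres.

That is all the structures themselves can say. What remains to be asked is how high the saddle point between these structures stands.

No structure was relaxed in a solvent: each number there rests on single points at the gas-phase geometries and is set against the gas phase; energies are electronic, at B3LYP-D3(BJ)/def2-SVP, the barrier counted from the complex of the two partners; 0.5 kcal/mol or less counts as about the same.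

The calculation arrives at a barrier of 20.7 kcal/mol in the gas phase.

For acetonitrile, the conductor-like model lowers the barrier by 0.7 kcal/mol; SMD lowers it by 2.0 kcal/mol.

For toluene, the conductor-like model lowers the barrier by 0.4 kcal/mol; SMD lowers it by 1.5 kcal/mol: the first counts as about the same as in the gas phase.

Between the two solvents in the conductor-like model the barrier differs by 0.3 kcal/mol, which counts as about the same.

The charges are IAO charges.

The labelled atoms are C1 and O6 of the aldehyde group and C2 and C9 of the ketene, and at them C9-C1 forms, C2-O6 forms, C9-C2 drops to a single bond and C1-O6 drops to a single bond.

The labelled atoms bear about as much charge, whatever its sign, at the transition state as at the reactant end of the path.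

Take 100 steps computed alike whose labelled atoms bear about as much charge, signs aside, at the transition state: acetonitrile in the conductor-like model lowers the barrier in 51 of them, leaves it about the same in 33 and raises it in 16; this step is among the 51 with the lower barrier; in SMD acetonitrile lowers this step's barrier.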